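Which groups sit on or next to the reacting atoms? The reaction as drawn is `C[N:5]1[C:3](=[O:1])[C:4](=[O:2])[CH:9]=[C:10]1c1cccnc1>>C/[N:5]=[C:10](\c1cccnc1)[CH:9]=[C:4]=[O:2].[C-:3]#[O+:1]`. As drawn, from left to right, this step is a loss of carbon monoxide from a pyrrole-2,3-dione to an imidoylketene.

What does the reactant hold? Its five-membered ring is made of N5, C3, C4, C9 and C10. N5 carries a methyl group and is bonded to C3 and C10. C3 and C4 are adjacent carbonyl carbons, C3 bearing O1 and C4 bearing O2. C9 carries one hydrogen and is double-bonded to C10. C10 carries a pyridine ring, attached through a carbon separated from the ring nitrogen by one further carbon.

Which bonds break? N5-C3 breaks and C3-C4 breaks, and the ring opens. C3 and O1 become carbon monoxide, drawn with a triple bond, a negative formal charge on C3 and a positive one on O1.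

What becomes of the remaining atoms? N5-C10 rises to a double bond, which makes C10 an imine carbon. C9-C10 drops to a single bond. C4-C9 rises to a double bond, which makes C4 the central carbon of the ketene, bonded to C9 and O2.

Every barrier is taken from the reactant at its lowest located minimum; no structure was relaxed in a solvent model: each such model acts on the gas-phase geometries as they are; barriers are told in electronic energy, at B3LYP-D3(BJ)/def2-SVP. The barrier of this step is 45.0 kcal/mol in the gas phase, 50.3 kcal/mol in a conductor-like polarizable continuum model of acetonitrile, and the shift is +5.3 kcal/mol. Looking at all 245 counted steps of this class, eight of ten shifts lie from +4.0 kcal/mol to +6.0 kcal/mol, around a median of +5.1 kcal/mol; this step, itself counted, lies within that span. If a further step of this class is in question, the barrier in the conductor-like model of acetonitrile is estimated as the one in the gas phase plus 5.1 kcal/mol; the margin on that is 1.1 kcal/mol, the farthest that the span runs from its median; the margin is on the shift alone, not on how true the continuum model is. This step's barrier by the rule is 45.0 kcal/mol plus 5.1 kcal/mol, which is 50.1 kcal/mol, beside 50.3 kcal/mol computed in the conductor-like model of acetonitrile, a distance of 0.2 kcal/mol, inside the margin; with nothing added the gap would be 5.3 kcal/mol.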